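I begin with the drawing: `n1nn(cc1-c1ccc([C:1]#[CH:2])c(c1)F)CCNc1ccnc2cc(ccc21)Cl.C1CCCC([N:6]=[N+:7]=[N-:8])C1>>c1c(-c2cc(F)c(cc2)-[c:1]2[cH:2][n:6]([n:7][n:8]2)C2CCCCC2)nnn1CCNc1c2c(ncc1)cc(Cl)cc2`. I read the substituents on the reacting atoms. C2 carries one hydrogen and nothing else. C1 carries the benzene ring. A ring carbon next to the one that bears C1 carries fluorine. Across the benzene ring from C1 sits a triazole that is present on both sides of the drawing. An ethyl chain runs from that triazole through a nitrogen to a chlorinated quinoline ring system. N6 carries the cyclohexyl ring. N7 sits in the middle of the azide chain. N8 is the terminal nitrogen and carries no substituent.

Now the drawn change. C2-N6 forms. C1-N8 forms. Nothing in the drawing breaks. In the product the atoms of the alkyne and the azide make up one new ring. C1 keeps its bond to the benzene ring, and C2 keeps its hydrogen. Read left to right, the step is a cycloaddition of an azide to a terminal alkyne that gives the 1,4-triazole.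

I write down what is open. How long are the two new contacts at the saddle point? Does the carbon with only a hydrogen differ from the carbon with the benzene ring? How much bond order sits in each contact, and how much in the bonds of the alkyne and the azide? How large is the barrier? What is the energy of the whole step? OrbMol v2 (a neural network potential) gave both energies and geometries. The potential was fitted to ωB97M-V/def2-TZVPD. A small network taught on like steps at the potential's target DFT level corrected geometries and energies alike.

I take the geometry now. C2-N6 in the transition structure, 2.12 Å, is shorter than C1-N8, 2.20 Å. I set beside these C2-N6 measuring 1.35 Å at the product end and C1-N8 measuring 1.36 Å at the product end.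

Next I turn to the bonding at the transition state. Charges and Wiberg bond orders were computed with GFN2-xTB. The two new contacts show a bond order of 0.26 for C2-N6 at the transition state and a bond order of 0.24 for C1-N8. The alkyne carbons have a bond order of 2.53 for C2-C1. The azide chain has a bond order of 1.49 for N6-N7 and a bond order of 2.08 for N7-N8.

That leaves the energies, and I take them one at a time. Barriers are counted from the separate molecules, as gas-phase electronic energy. The calculation gives this step a barrier that comes to 20.1 kcal/mol. For the step as a whole I note a reaction energy of -76.0 kcal/mol between the separate, relaxed molecules of both sides. A single initial conformer stands behind the barrier.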